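The bonds that have to be made and broken are read from the reaction as drawn, `COC(OC)/[N:1]=[C:9](\C)[O:2][c:6]1ccccc1>>COC(OC)[N:1]([C:9](C)=[O:2])[c:6]1ccccc1`. As drawn, from left to right, this step is a Chapman rearrangement. C6-N1 is the new bond on the product side, and C6-O2 is the bond that is gone. The reactant is a phenyl imidate. In it, N1 is joined by a double bond to C9 and carries a dimethoxymethyl group, a carbon with two methoxy groups and one hydrogen. C9 bears a methyl group and O2, and O2 links C9 to C6 of the phenyl group. C6 is the ring carbon that bears the oxygen atom on the left of the arrow, and the ring has no further substituent. The product is an acetamide and an isomer of the reactant, with one molecule on each side of the arrow and no formal charge on either. C6 passes from O2 to N1. N1 now has three neighbours joined by single bonds: the dimethoxymethyl carbon, C9 and the phenyl carbon C6. O2 has C9 as its sole neighbour. C9-N1 drops to a single bond, and O2-C9 rises to a double bond, the carbonyl group of the amide. Only the level of the energy changes: the geometries are those of B3LYP-D3(BJ)/def2-SVP; the comparison is of electronic energies in the gas phase; by reaction energy is meant the difference between the reactant and the product, each at its lowest located minimum. This step's reaction energy is -18.3 kcal/mol at B3LYP/def2-SVP and -21.4 kcal/mol at B3LYP-D3(BJ)/def2-SVP, a shift of -3.1 kcal/mol. In this class, with 151 steps counted, shifts run from -3.4 kcal/mol to -1.7 kcal/mol in eight cases of ten, with a median of -2.4 kcal/mol; this step is among those counted and lies inside that span. On a further step of the class, the class's rule gives its reaction energy at B3LYP-D3(BJ)/def2-SVP as the one at B3LYP/def2-SVP less 2.4 kcal/mol, usually to within 1.0 kcal/mol, that span's farthest reach from its median; what the margin covers is the shift's spread among the counted steps, not the error of either level. Applied to this step, the rule turns -18.3 kcal/mol into -20.7 kcal/mol (less 2.4 kcal/mol); the value computed at B3LYP-D3(BJ)/def2-SVP is -21.4 kcal/mol, a gap of 0.7 kcal/mol, inside the margin.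

How often such an estimate holds was counted on some computed cases of the class; for further cases it may hold less often.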